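Bonds to make and break in `C[N+:2]([C-:9](c1ccc(Cl)cc1)[CH:3]=[CH2:7])=[CH2:6]>>C[N:2]1[C:9](c2ccc(Cl)cc2)=[CH:3][CH2:7][CH2:6]1`: C6-C7 has to be made, and no bond is drawn as breaking. The starting material is an open chain that carries formal charges, plus on N2 and minus on C9. N2 bears a methyl group and is double-bonded to C6, a methylene end. C9 is singly bonded to N2 and carries two groups: a para-chlorophenyl ring and a vinyl group made up of C3 and C7. The terminal carbon of that vinyl group, C7, is a second methylene end. These two methylene ends, C6 and C7, are the atoms that have to meet. When they join, C6-C7 forms and closes the chain. In the same step N2-C6 drops to a single bond, C3-C7 drops to a single bond and C9-C3 rises to a double bond, and the formal charges on N2 and C9 are gone. The product is a neutral five-membered ring. N2 is now its ring nitrogen, C6 and C7 are its two methylene carbons, and C3 is its one vinylic ring carbon bearing hydrogen.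

The numbers of 39 reactions of our own computing, each, as drawn, a 1,5-electrocyclisation of a C-vinyl azomethine ylide, stand together on a card (a summary in numbers, counted over reactions of one class) of this reaction's class; these reactions all start from an N-methyl azomethine ylide with a CH2 end and with a vinyl group and a second group on its other carbon. Energies are electronic energies at ωB97M-V/def2-TZVP//B3LYP-D3(BJ)/def2-SVP in the gas phase; a barrier counts from the minimum at the reactant end of the path. The card's median barrier is 7.2 kcal/mol, and eight of ten of its barriers lie between 6.1 kcal/mol and 8.2 kcal/mol. The card checks itself: one member is left out and estimated by the median of the rest, and so each in turn; the mean miss is 0.7 kcal/mol, and 97% of the members are met within two kcal/mol. This reaction's own estimate, made without it, is 7.2 kcal/mol. 7.1 kcal/mol is the barrier from this reaction's own calculation. Among the card's barriers this one lies inside the span that holds eight of ten. 0.1 kcal/mol too high: so the estimate came out, a miss smaller than the card's mean error of 0.7 kcal/mol. At the saddle point, in eight of ten of the card's reactions C6-C7 measures between 2.44 Å and 2.48 Å; the card's estimate is 2.45 Å, the calculated length 2.45 Å.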